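On seeing the structures, the forecaster thought of an acetyl group that would migrate from carbon to oxygen while the skeleton contracts. The reactant `C[C:9](=O)[CH2:2]N[CH:7]=[O:6]` carries a ketone and a formamide on either side of one methylene carbon, C2. The product `C[C:9](=O)[O:6][C@@H:7]1[CH2:2]N1` is an acetate ester attached to a three-membered ring made of C7, the nitrogen and C2. Written with labels, the change is `C[C:9](=O)[CH2:2]N[CH:7]=[O:6]>>C[C:9](=O)[O:6][C@H:7]1N[CH2:2]1`. The drawn structures fix what has to happen. C2-C9 breaks, which frees the acetyl carbon from the methylene group. C2-C7 forms, which closes the small ring. C9-O6 forms, which builds the ester. C7-O6 drops to a single bond.

The forecaster reasoned that the acetyl group would have to swing from C2 onto O6 while C2 bends back onto C7. It reasoned that such a compact cyclic arrangement should offer poor overlap, and that the nitrogen lone pair would help only slightly at C7. The forecaster argued that a medium without solvent would do nothing to ease any separation of charge. The forecaster concluded that the barrier should be very high. The forecaster judged that the product, with its small ring and without the conjugated amide, should lie above the reactant in energy, so the saddle point was expected to come late. The forecaster pictured the ring as largely closed at that point, and it expected the new carbon-oxygen contact to be the shorter of the two forming distances.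

The geometry of the saddle point comes next. The reacting atoms C2, C7, O6 and C9 form a ring of four atoms at the transition state, and the path runs in one stage. For the ring-closing contact, the optimised structure has C2-C7 at 1.78 Å at the transition state, on the way to C2-C7 at 1.48 Å at the product end of the path. The blind forecast of 2.05 Å for C2-C7 at the transition state was 0.27 Å too long. The ester contact appears in the same structure as C9-O6 at 1.84 Å, against C9-O6 at 1.35 Å at the product end of the path. On this second distance, the blind forecast of 1.95 Å for C9-O6 at the transition state was 0.11 Å too long, which counts as a hit. However, the forecast that the new carbon-oxygen contact would be the shorter forming distance does not hold. The bond that is given up is found as C2-C9 at 2.11 Å, starting from C2-C9 at 1.54 Å at the reactant end of the path.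

How far has each bond come in electronic terms? A convention is needed here: by bond order is meant the Wiberg bond order in the IAO basis, by charge the IAO charge, at B3LYP-D3(BJ)/def2-SVP. The saddle point then shows C2-C7 with a bond order of 0.46 at the transition state, C9-O6 with a bond order of 0.35 and C2-C9 with a bond order of 0.34. The formyl carbon-oxygen link is described as C7-O6 with a bond order of 1.25. Between the two new bonds, the bond order of C9-O6 at the transition state, 0.35, is smaller than that of C2-C7, 0.46. Counted as progress, C2-C7 stands at 47% of its change in bond order at the transition state, and C9-O6 stands at 33% of its change in bond order. For the departing acetyl carbon, C2-C9 stands at 64% of its change in bond order, and at the transition state, C9-O6 is less advanced than C2-C9. Over the whole set, the three forming and breaking bonds have made 48% of their change in bond order on average at the transition state. As to where the saddle point lies along the path, the blind forecast that the transition state would be late does not hold: the saddle point is central.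

The charges on the four reacting atoms can be followed in pairs. The methylene carbon goes from a charge of -0.19 e on C2 at the reactant end of the path to a charge of -0.26 e on C2 at the transition state. The acetyl carbon goes from a charge of 0.39 e on C9 at the reactant end of the path to a charge of 0.49 e on C9 at the transition state. The oxygen that receives the acetyl group goes from a charge of -0.46 e on O6 at the reactant end of the path to a charge of -0.51 e on O6 at the transition state. The formyl carbon goes from a charge of 0.30 e on C7 at the reactant end of the path to a charge of 0.32 e on C7 at the transition state.

What remains is the energy. Throughout, energies are given in electronic energy at ωB97M-V/def2-TZVP//B3LYP-D3(BJ)/def2-SVP in the gas phase, unless something else is named, and a barrier is counted from the minimum at the reactant end of the path. The two ends of the path are separated by a reaction energy in electronic energy between the minima at the two ends of the path at ωB97M-V/def2-TZVP//B3LYP-D3(BJ)/def2-SVP in the gas phase that comes to 22.7 kcal/mol. The climb to the four-membered saddle point comes out as a barrier of 90.9 kcal/mol in electronic energy above the minimum at the reactant end of the path at ωB97M-V/def2-TZVP//B3LYP-D3(BJ)/def2-SVP in the gas phase. The blind forecast of 62.0 kcal/mol for the barrier in electronic energy above the minimum at the reactant end of the path at ωB97M-V/def2-TZVP//B3LYP-D3(BJ)/def2-SVP in the gas phase was 28.9 kcal/mol too low.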